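The forecaster could see the structures of this step, the bonds that change and the setting of the calculation; it could see no energy and no length from that calculation. The reaction is drawn as `CC(C=C)(c1[nH]c2c(c1[C@H:8]([C@@H:2]1C(N[C@@H](C)C(=O)N1)=O)[O:9][C:6](=[O:1])C)cccc2)C>>C1(=O)[C@H](C)NC(/[C:2](N1)=[CH:8]/c1c2ccccc2[nH]c1C(C=C)(C)C)=O.[OH:1][C:6](=[O:9])C`. As drawn, the step is a loss of acetic acid from an acetate.

What can be read from the drawing? In the reactant, C8 carries O9 of the acetate and joins the indole ring to C2. C2 carries H2 and belongs to the ring with the two amide groups. Between the two sides O1-H2 forms, while C8-O9 and C2-H2 break. C6-O1 drops to a single bond, O9-C6 turns into a double bond, and C8-C2 rises to a double bond.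

What has to be known, then? The height of the barrier comes first, and the forecaster argued from the indole. It reasoned that the indole nitrogen lone pair would push strongly into a cation developing at C8. It thought that H2 should be unusually acidic next to a lactam carbonyl. The forecaster judged that the electron-withdrawing ring on C2 would oppose that cation slightly, but that indole donation should dominate. Charge separation in the gas phase should carry a real cost. From these points it guessed a figure for the barrier.

For the geometry, the forecaster expected departure of the acetate to run well ahead of proton transfer. It pictured an ion-pair-like transition state, and it expected C8-O9 to be greatly stretched. It expected C2-H2 to be only moderately stretched because the proton should sit mostly on carbon.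

Now the calculation. Barriers start from the minimum on the reactant side, in gas-phase electronic energy. Energies and coordinates were obtained with a neural network potential named OrbMol v2. The potential approximates ωB97M-V with def2-TZVPD. Each electronic energy carries a correction from a small network trained on like steps at the potential's target DFT level.

How high does the barrier lie? The reactant faces a 35.5 kcal/mol barrier. The blind forecast of 31.0 kcal/mol for the barrier was 4.5 kcal/mol too low. The energy of the whole step comes out as an energy change of -10.9 kcal/mol from the first minimum to the last, the products staying together as one complex. The barrier rests on one initial conformer.

How long is C8-O9? The reactant has a C8-O9 length of 1.45 Å in the path's first minimum, and the saddle point has a C8-O9 length of 1.90 Å at the saddle. The guess of 2.30 Å for C8-O9 was 0.40 Å too long.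

A length alone gives one measure, so the saddle point needs a second. The bond orders are Wiberg values, taken from GFN2-xTB. The saddle point shows a C8-O9 bond order of 0.38. Around the acetate carbon C6 stand a C6-O1 bond order of 1.40 and an O9-C6 bond order of 1.48. Between the two alkene carbons the computation finds a C8-C2 bond order of 1.20.

That leaves H2 itself. Toward O1 the saddle point has O1-H2 of length 1.24 Å at the transition state, beside O1-H2 measuring 0.99 Å at the product end. Its bonds to the two atoms show an O1-H2 bond order of 0.41 at the transition state and a C2-H2 bond order of 0.40. By the bond orders, acetate departure and proton transfer are more nearly in step, and the proton is more evenly shared, than the forecaster expected.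

And how long is C2-H2? The reactant has C2-H2 measuring 1.09 Å at the path's start, and the saddle point has C2-H2 at 1.37 Å in the transition state. The guess of 1.28 Å for C2-H2 came out 0.09 Å too short. Zero-point energy is left out of the electronic energies, and a hydrogen moves in this step. Not drawn is a hydrogen bond at the end, from the former H2 to a carbonyl oxygen.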